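`C[C:8]1=[C:9]([N+](=O)[O-])[C:3](=[O:1])[C:10](=[O:4])[O:7]1`

O7-C10 and C10-C3 are the bonds in question in `C[C:8]1=[C:9]([N+](=O)[O-])[C:3](=[O:1])[C:10](=[O:4])[O:7]1>>C[C:8]([C:9]([N+](=O)[O-])=[C:3]=[O:1])=[O:7].[C-:10]#[O+:4]`.

As drawn, from left to right, this step is a loss of carbon monoxide from a furan-2,3-dione to an alpha-oxoketene.

What does the reactant hold? `C[C:8]1=[C:9]([N+](=O)[O-])[C:3](=[O:1])[C:10](=[O:4])[O:7]1` is a five-membered ring of O7, C8, C9, C3 and C10. C8 carries the methyl group and a double bond to C9, and C9 carries the nitro group. C3 bears the ketone oxygen O1, while C10 bears the carbonyl oxygen O4 and is joined to the ring oxygen O7.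

Which bonds are lost? O7-C10 breaks, and C10-C3 breaks. C10 and O4 leave the ring as one molecule, `[C-:10]#[O+:4]`, with a formal negative charge on C10 and a formal positive charge on O4. C10-O4 rises to a triple bond. No bond forms between atoms that were apart.

What becomes of the remaining atoms? They make up the open chain `C[C:8](=[O:7])[C:9](=[C:3]=[O:1])[N+](=O)[O-]`. O7-C8 rises to a double bond, and C8 with its methyl group becomes an acetyl group on C9. C9-C8 drops to a single bond. C3-C9 rises to a double bond, and C3 stands between C9 and O1 in the ketene unit.

Every barrier here is an electronic energy at B3LYP-D3(BJ)/def2-SVP; as its zero a barrier has the reactant at its lowest located minimum; the structures are the gas-phase ones throughout, and a solvent model is laid on them in single-point calculations. In the gas phase this step's barrier is 27.3 kcal/mol; in a conductor-like polarizable continuum model of acetonitrile it is 31.9 kcal/mol, a shift of +4.6 kcal/mol with the change of medium. In the class as counted, 368 steps, the same change of medium shifts the barrier by +3.1 kcal/mol in the median, and by +1.8 kcal/mol to +3.7 kcal/mol in eight of ten; this step belongs to those counted and lies above that span. Turning to a further step of this class, add 3.1 kcal/mol to its barrier in the gas phase to estimate the one in the conductor-like model of acetonitrile; that estimate has a margin of 1.3 kcal/mol, the span's greatest distance from the median; no error of a continuum model is in that margin, only the spread of the shift. This step's barrier by the rule is 27.3 kcal/mol plus 3.1 kcal/mol, which is 30.4 kcal/mol; in the conductor-like model of acetonitrile the calculation finds 31.9 kcal/mol, and that leaves 1.5 kcal/mol, outside the margin; the barrier in the gas phase, left as it is, lies 4.6 kcal/mol from the value computed in the conductor-like model of acetonitrile.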